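`COC[C@@H:7]1[CH:1]=[C:8](C)[O:5]1`

Two carbon substituents sit on this small ring: a methoxymethyl group on C7, which also bears one hydrogen, and a methyl group on C8. C1, the ring carbon between them, bears one hydrogen. The reaction as drawn is `COC[C@@H:7]1[CH:1]=[C:8](C)[O:5]1>>COC/[CH:7]=[CH:1]\[C:8](C)=[O:5]`. As drawn, from left to right, this step is a four-electron ring opening of a 2H-oxete.

The reactant holds a four-membered ring of one oxygen and three carbons, with one carbon-carbon double bond inside it. O5 is the ring oxygen, joined to C7 on one side and to C8 on the other. C7 is the saturated ring carbon and the one stereocentre in the molecule. C8 and C1 are the two ends of the ring double bond, and C8 carries both the ring oxygen and the methyl group. The side chain on C7 has its ether oxygen one carbon away from the ring, and no bond to that oxygen changes. The methyl group on C8 and the hydrogens on C1 and C7 keep their places too.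

One bond breaks: O5-C7 breaks, and that opens the ring. O5-C8 rises to a double bond, C1-C7 rises to a double bond, and C8-C1 drops to a single bond. The product is an open-chain enone. C8 is now a ketone carbon bearing the methyl group, and the new alkene between C7 and C1 is drawn cis, with the methoxymethyl group and the acetyl group on the same side. The product has no stereocentre.

Electronic energies in the gas phase, barriers from the reactant at its lowest located minimum; both levels on geometries from B3LYP-D3(BJ)/def2-SVP. 28.5 kcal/mol at B3LYP/def2-SVP, 27.6 kcal/mol at B3LYP-D3(BJ)/def2-SVP: this step's barrier moves by -0.9 kcal/mol between the two. The 206 steps of its class computed alike show -0.5 kcal/mol in the median for that change, eight of ten between -0.9 kcal/mol and 0.0 kcal/mol: this step lies at the lower edge of that span. Between B3LYP/def2-SVP and B3LYP-D3(BJ)/def2-SVP the class's median move is small, -0.5 kcal/mol: on a next step of this class computed alike it is the allowance that counts: 0.5 kcal/mol around the barrier at B3LYP/def2-SVP with the median added, as in eight of ten or more of these steps. This step's own sum, 28.0 kcal/mol, misses its barrier at B3LYP-D3(BJ)/def2-SVP by 0.4 kcal/mol: within the allowance.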